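The oxazol-2-yl member: `O=[C:6]1[O:2][CH2:8][CH:7]=[CH:1][C@@H:3]1c1ncco1>>O=[C:6]=[O:2].c1coc(/[CH:3]=[CH:1]/[CH:7]=[CH2:8])n1`. The cyclopropyl member: `O=[C:6]1[O:2][CH2:8][CH:7]=[CH:1][C@H:3]1C1CC1>>O=[C:6]=[O:2].C1CC1/[CH:3]=[CH:1]/[CH:7]=[CH2:8]`. One class holds both reactions shown: taken from left to right as drawn, either one is a retro-hetero-Diels-Alder loss of carbon dioxide from a 3,6-dihydro-2-pyranone to a diene.

The one change between the two structures is the group on C3: an oxazol-2-yl ring in the oxazol-2-yl member, a cyclopropyl ring in the cyclopropyl member. On the left-hand side of each member stands one molecule, a six-membered ring with a carbonyl group. The ring runs from the carbonyl carbon C6 through O2, the methylene carbon C8, the doubly bonded pair C7 and C1, and C3 back to C6. On the right-hand side of each member stand two molecules: carbon dioxide, built from C6, O2 and the carbonyl oxygen, and an open-chain diene with the carbon chain C3, C1, C7, C8. In both members, C3-C6 is lost and C8-O2 is lost. C3-C1, C7-C8 and O2-C6 each rise to a double bond, and C1-C7 drops to a single bond. On the left-hand side the changed group stands directly on C3, a ring atom whose bonds to C6 and C1 both change. On the right-hand side it stands on the same atom, now the end carbon of the diene, three bonds along the chain from C8.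

A reaction energy is, for both members, the difference between the separate, relaxed molecules of the two sides, left-hand side subtracted from right-hand side; which member has the lower, that is the more negative, reaction energy is said only for differences above 1.0 kcal/mol; the level B3LYP-D3(BJ)/def2-SVP and the gas phase are common to the four reaction energies; the four numbers rest on the structures optimised at B3LYP-D3(BJ)/def2-SVP, on which the harmonic frequencies are computed at the same level; in the zero-point-corrected energy each molecule's electronic energy is raised by the zero-point energy of its harmonic vibrations. The oxazol-2-yl member has a reaction energy of -7.3 kcal/mol in electronic energy, the cyclopropyl member one of -2.4 kcal/mol, so that the oxazol-2-yl member lies 4.9 kcal/mol lower. The oxazol-2-yl member's reaction energy in the zero-point-corrected energy amounts to -11.1 kcal/mol, the cyclopropyl member's to -6.2 kcal/mol, so that the oxazol-2-yl member lies 4.9 kcal/mol lower. The difference, the cyclopropyl member's reaction energy less the oxazol-2-yl member's, is what a formal exchange would cost or give: the cyclopropyl member's reaction forwards together with the oxazol-2-yl member's backwards. From electronic energy to the zero-point-corrected energy, -3.8 kcal/mol is the shift of the oxazol-2-yl member's reaction energy and -3.8 kcal/mol that of the cyclopropyl member's; the difference is +4.9 kcal/mol both times: unchanged to the tenth. In this class, where 300 pairs of 247 reactions are counted, a reaction energy shifts by 3.7 kcal/mol in the median, a difference by 0.1 kcal/mol (sizes only); eight in ten differences change by 0.3 kcal/mol at most; 215 pairs can be ranked in electronic energy, and in the zero-point-corrected energy the ranking is unchanged in 206, reversed in none and lost, as too close, in 9; that count includes this pair. If a further pair from the class is to be judged, the difference in electronic energy serves as the estimate in the zero-point-corrected energy, to within 0.3 kcal/mol eight times out of ten; the lower member stays the lower in 206 of 215 pairs that can be ranked; one reaction energy alone shifts by 3.7 kcal/mol in the median, at least double the 0.1 kcal/mol of a difference; agreement between the two settings is counted; the accuracy of the harmonic treatment is a separate matter. In this pair the difference is the same to the tenth at both settings, within the rule's 0.3 kcal/mol; the ranking is the same both times: the oxazol-2-yl member lies lower in electronic energy and in the zero-point-corrected energy.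

How often such an estimate holds was counted on some computed cases of the class; for further cases it may hold less often.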